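Which bonds have to be made and broken in `CC(C)(C)[C:5]1=[CH:2][C@:11]2(Cl)[C:1](=O)[O:3][C@H:8]1[CH:10]=[CH:7]2>>O=[C:1]=[O:3].CC(C)(C)[c:5]1[cH:8][cH:10][cH:7][c:11](Cl)[cH:2]1`? As drawn, from left to right, this step is a retro-Diels-Alder loss of carbon dioxide from the bicyclic adduct of a 2-pyrone and an alkyne. Two bonds have to break, C11-C1 and C8-O3, and no bond forms between atoms that stand apart in the reactant. What is that reactant? It has a six-membered carbon ring, running C5, C2, C11, C7, C10, C8, with two drawn double bonds, C2-C5 and C7-C10. A two-atom ester bridge spans this ring from C11 to C8: the carbonyl carbon C1 and the oxygen O3. What sits at the reacting atoms? C11 carries the chlorine and no hydrogen, C8 carries one hydrogen, and C5, the neighbour of C8, carries the tert-butyl group. Where does the bridge go? It leaves as carbon dioxide, in which O3-C1 rises to a double bond. What is new in the other product? C11-C7, C11-C2, C10-C8 and C8-C5 gain double-bond character, and the carbon ring is now a benzene ring.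

Geometries from B3LYP-D3(BJ)/def2-SVP; on them electronic energies in the gas phase, barriers from the reactant at its lowest located minimum. -0.1 kcal/mol: by so much this step's barrier moves from M06-2X/def2-TZVP, 19.7 kcal/mol, to ωB97M-V/def2-TZVP, 19.6 kcal/mol. For that change the class's median is -0.4 kcal/mol over 357 steps computed alike; eight of ten lie between -0.7 kcal/mol and -0.1 kcal/mol; this step lies at the upper edge of that span. For a next step of this class computed alike, add the class's median to its barrier at M06-2X/def2-TZVP and allow 0.3 kcal/mol either way for the barrier at ωB97M-V/def2-TZVP: the sum lay that near in eight of ten or more of the steps counted. With nothing added this step's barriers at M06-2X/def2-TZVP and at ωB97M-V/def2-TZVP lie 0.1 kcal/mol apart; once the median is added the distance is 0.3 kcal/mol (the sum: 19.3 kcal/mol): within the allowance; here the barrier at M06-2X/def2-TZVP taken as it is lies nearer than the sum. This step is itself among the 357 steps counted.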